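Which bonds change in the step `CO[CH2:3][CH2:7][O:2][CH:9]=[O:1]>>CO[CH:3]=[CH2:7].[O:2]=[CH:9][OH:1]`, and where does this step stand in its class?

C3 carries the methoxy group, C7, H3 and a second hydrogen; C7 carries two hydrogens and O2, the ester oxygen of a formate group, whose carbon C9 bears one hydrogen and the carbonyl oxygen O1. The step drawn here, read from left to right, is an ester pyrolysis (syn elimination of an acid from a carboxylic or carbonic ester). The reactant is a formate ester with a methoxyethyl group on O2. It gives two product molecules: methoxyethene, with its double bond between C3 and C7, and formic acid, with O2 as its carbonyl oxygen and the former H3 on O1. H3 passes from C3 to O1, and H3-O1 is the new bond on the product side. H3-C3 and C7-O2 break. C3-C7 rises to a double bond, O2-C9 rises to a double bond, and C9-O1 drops to a single bond. The reacting atoms H3, C3, C7, O2, C9 and O1 form a ring of six atoms at the transition state.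

Each reaction energy is taken between the separate, relaxed molecules of the two sides; the energies are electronic, in the gas phase; both levels are run on one set of geometries, from B3LYP-D3(BJ)/def2-SVP. From B3LYP-D3(BJ)/def2-SVP to ωB97M-V/def2-TZVP this step's reaction energy goes from 14.6 kcal/mol to 11.7 kcal/mol; that is a shift of -2.9 kcal/mol. Among the 220 steps counted for this class, the shift has a median of -2.0 kcal/mol, eight of ten from -3.3 kcal/mol to -0.9 kcal/mol; among those counted, this step lies inside that span. For a further step in this class, the estimate of the reaction energy at ωB97M-V/def2-TZVP is the value at B3LYP-D3(BJ)/def2-SVP less 2.0 kcal/mol, allowing 1.3 kcal/mol, that span's farthest reach from its median; what the margin covers is the shift's spread among the counted steps, not the error of either level. Worked on this step, 14.6 kcal/mol less 2.0 kcal/mol makes 12.6 kcal/mol, where ωB97M-V/def2-TZVP gives 11.7 kcal/mol, a gap of 0.9 kcal/mol, inside the margin.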